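`C[NH:3][N:4](C)[NH2:2].NC[CH:9]=[CH2:1]`

I start with what is drawn. One molecule is a chain of three nitrogens. N3 sits at one end and carries a methyl group and one hydrogen. N4 is the middle nitrogen and carries a methyl group. N2 sits at the other end and carries two hydrogens, and one of them is H2. The other molecule has a carbon-carbon double bond. C1 is its methylene end. C9 is the inner carbon of that double bond, and it carries the aminomethyl group.

Here is the reaction as drawn: `C[NH:3][N:4](C)[NH2:2].NC[CH:9]=[CH2:1]>>[H]/[N:2]=[N:4]\C.C[NH:3][CH:9](CN)[CH3:1]`.

I read the changes off it, one at a time. C1-H2 forms. C9-N3 forms. N2-H2 breaks. N4-N3 breaks. N4-N2 rises to a double bond. C9-C1 drops to a single bond. So both new bonds land on the old double bond: C1 takes H2 and C9 takes N3. Both travelling atoms leave the same chain. What remains of that chain is N2 and N4, with the methyl group still on N4. The reacting atoms form a ring of six atoms at the transition state: C1, C9, N3, N4, N2 and H2. I will hold on to the four bonds that form or break.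

I want to follow these bonds by their orders, and bond orders are Wiberg bond orders in the IAO basis.

What would one expect from these structures alone? The forecaster reasoned that the step would trade a weak nitrogen-nitrogen single bond and a nitrogen-hydrogen bond for a nitrogen-nitrogen double bond and a strong carbon-nitrogen bond. The forecaster concluded that the barrier should be lower than that of comparable transfers that must break a stronger single bond. The forecaster expected the hydrogen shift to run ahead of the carbon-nitrogen bond formation. It reasoned that N2-H2 was easy to stretch and that the hydrogen had a short distance to move. N3 would have to approach C9 from a longer separation. The forecaster judged that the transition state should sit near the middle of the path. One would expect a path in two stages.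

That gives me four things to check. I walk the path from the reactant end. The level is B3LYP-D3(BJ)/def2-SVP in the gas phase and the energies are given in electronic energy, unless something else is named; a barrier is counted from the complex of the two partners.

My first stop is on the way up, with all four bonds in view. 26% into the stretch of the path in which the bonds change, the electronic energy at B3LYP-D3(BJ)/def2-SVP in the gas phase stands at 34.1 kcal/mol above the complex of the two partners; C1-H2 is 2.01 Å long (bond order 0.06), C9-N3 is 1.92 Å long (0.33), N2-H2 is 1.03 Å long (0.84), N4-N3 is 1.47 Å long (0.94).

Where is the top of the path? The transition state lies at 51% of the stretch of the path in which the bonds change.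

How high is it? The climb comes out as a 47.0 kcal/mol barrier in electronic energy above the complex of the two partners at B3LYP-D3(BJ)/def2-SVP in the gas phase. Beside it stands a 50.8 kcal/mol barrier in electronic energy above the complex of the two partners at ωB97M-V/def2-TZVP//B3LYP-D3(BJ)/def2-SVP in the gas phase.

On the height, the blind forecast of 32.0 kcal/mol for the barrier in electronic energy above the complex of the two partners at B3LYP-D3(BJ)/def2-SVP in the gas phase lies 15.0 kcal/mol under the calculated value.

Now the place of the saddle point. The blind forecast that the transition state would be central holds: judged by how far the bond changes have come, the transition state is central.

Which bond is furthest on there? I set C9-N3 beside C1-H2. At the transition state, C1-H2 is less advanced than C9-N3. Now the two bonds that break, each set beside C9-N3. At the transition state, N2-H2 is less advanced than C9-N3, and at the transition state, N4-N3 is less advanced than C9-N3.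

Do the bonds change together or one after the other? I need a mark for each bond along the path. I take the two forming bonds. C9-N3 reaches half of its change at 35% of the stretch of the path in which the bonds change, and C1-H2 reaches half of its change at 56% of that stretch. Then the two breaking bonds. N2-H2 reaches half of its change at 56% of that stretch, and N4-N3 reaches half of its change at 60% of that stretch.

I write the sequence down pair by pair. Along the path C9-N3 changes before N2-H2, and along the path N4-N3 lags behind C9-N3. The hydrogen comes next, with its two bonds. Along the path N2-H2 and C1-H2 change together.

The sequence: the blind forecast that C1-H2 would change before C9-N3 along the path does not hold: along the path C9-N3 changes before C1-H2.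

As for the shape of the path, the forecast that the path would run in two stages does not hold: the path runs in one stage.

What do the four bonds look like past the saddle point? I stop once more. 75% into the stretch of the path in which the bonds change, the electronic energy at B3LYP-D3(BJ)/def2-SVP in the gas phase stands at 11.5 kcal/mol above the complex of the two partners; C1-H2 is 1.10 Å long (bond order 0.86), C9-N3 is 1.48 Å long (0.97), N2-H2 is 1.79 Å long (0.08), N4-N3 is 1.94 Å long (0.27).

The point at 75% of that stretch is not the path's end: its energy stands 34.4 kcal/mol above the minimum at the product end of the path. The calculation gives a reaction energy in electronic energy between the minima at the two ends of the path at B3LYP-D3(BJ)/def2-SVP in the gas phase that comes to -22.9 kcal/mol.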